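Reading the groups off the drawing: `CC[C:1](/[CH:9]=[N:5]/c1ccc([N+](=O)[O-])cc1)=[N+:3]=[N-:8]>>CC[c:1]1[cH:9][n:5](-c2ccc([N+](=O)[O-])cc2)[n:8][n:3]1`. The step drawn here, read from left to right, is a ring closure of an alpha-diazoimine to a 1,2,3-triazole. C1 carries an ethyl group and is the carbon of the diazo unit, joined by a double bond to N3, with N8 as the terminal nitrogen of that unit. The formal plus charge sits on N3 and the formal minus charge on N8. The third substituent on C1 is C9, a carbon with one hydrogen, and C9 is double-bonded to N5. C1 and C9 are direct neighbours, the diazo unit on one and the imine on the other. N5 is the imine nitrogen, and its one substituent is a phenyl ring with a nitro group para to N5. Written as a chain, the reacting atoms run N8, N3, C1, C9, N5, with N8 and N5 as the two ends. N5-N8 forms, and this new bond joins those ends. N5-C9 drops to a single bond. C9-C1 rises to a double bond and C1-N3 drops to a single bond, reading the product ring in one Kekulé form. The new ring of the product is five-membered, with three nitrogens and two carbons. In it, N5 bears the nitrophenyl group and is bonded to N8, C9 bears its hydrogen, C1 bears the ethyl group, and N3 and N8 carry no formal charge. Both barriers are electronic energies in the gas phase, counted from the minimum at the reactant end of the path, on geometries from B3LYP-D3(BJ)/def2-SVP. +2.2 kcal/mol: by so much this step's barrier moves from B3LYP-D3(BJ)/def2-SVP, 7.2 kcal/mol, to ωB97M-V/def2-TZVP, 9.4 kcal/mol. The 39 steps of its class computed alike show +2.3 kcal/mol in the median for that change, eight of ten between +2.0 kcal/mol and +2.3 kcal/mol: this step lies inside that span. For a next step computed alike, put the ωB97M-V/def2-TZVP barrier at the B3LYP-D3(BJ)/def2-SVP barrier plus the class's median, allowance 0.3 kcal/mol: in eight of ten cases or more a counted step stayed within the allowance. Left as it stands, this step's 7.2 kcal/mol at B3LYP-D3(BJ)/def2-SVP lies 2.2 kcal/mol from its barrier at ωB97M-V/def2-TZVP; the median puts the sum at 9.5 kcal/mol, a distance of 0.1 kcal/mol: within the allowance. None of the 39 steps counted is this step.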